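The two open chains, `C/[CH:2]=[CH:1]\[C:9](C)=[N:4]\C` and `C/[N:4]=[C:9](C)/[CH:1]=[CH:2]\N`, share one skeleton: N4 carries a methyl group and is double-bonded to C9, C9 carries a second methyl group and is joined to C1, and C1 is double-bonded to C2. The only difference is the group on C2, a methyl group in the methyl member and an amino group in the amino member. For the methyl member the ring closure is `C/[N:4]=[C:9](C)/[CH:1]=[CH:2]\C>>C[N:4]1[C@@H:2](C)[CH:1]=[C:9]1C`.

What has to change? C2-N4 forms as a new bond, and a ring of four atoms closes. C1-C2 drops to a single bond, C9-C1 rises to a double bond, and C9-N4 drops to a single bond. The varied group stands directly on an atom that gains a bond.

What should that group do to the barrier? From the structures one would expect the methyl group to stay close to innocent as the chain closes. The forecaster reasoned that the amino lone pair would reach through C2, C1 and C9 onto N4 in the open reactant. It thought that this conjugation would be breaking at the transition state. It argued that the amino group would then stabilize the starting point more than the partly formed ring. The forecaster concluded that the methyl member would have the lower barrier and named a size for the gap.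

Barriers are counted from the minimum at the reactant end of the path; unless something else is named they are given in electronic energy, in the gas phase, at ωB97M-V/def2-TZVP//B3LYP-D3(BJ)/def2-SVP. The blind forecast that the methyl member would have the lower barrier holds: the barrier in electronic energy above the minimum at the reactant end of the path at ωB97M-V/def2-TZVP//B3LYP-D3(BJ)/def2-SVP in the gas phase for the amino member, 51.4 kcal/mol, is higher than that for the methyl member, 46.2 kcal/mol. On the size of the gap, the blind forecast of 3.0 kcal/mol for the gap by which the methyl member would lie below the other, both barriers taken in electronic energy above the minimum at the reactant end of the path at ωB97M-V/def2-TZVP//B3LYP-D3(BJ)/def2-SVP in the gas phase, came out 2.2 kcal/mol too small. Stated from one member to the other, the barrier in electronic energy above the minimum at the reactant end of the path at ωB97M-V/def2-TZVP//B3LYP-D3(BJ)/def2-SVP in the gas phase of the amino member lies 5.2 kcal/mol above that of the methyl member.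

What happens at the two transition states? The varied group stands on C2, and C2-N4 is the bond that closes. Its two ends are the atoms to ask about next. The bond orders are of Wiberg's kind, in the IAO basis and the charges are IAO charges, at B3LYP-D3(BJ)/def2-SVP. At the carbon end, the charge on C2 at the transition state of the methyl member, 0.04 e, is more negative than that at the transition state of the amino member, 0.14 e. At the nitrogen end, the charge on N4 at the transition state of the amino member, -0.36 e, is more negative than that at the transition state of the methyl member, -0.28 e.

Where along the path does each transition state stand? The transition state of the methyl member is central, and the transition state of the amino member is early.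

Where does each step end? Both products carry the varied group on C2, now bonded to N4, as in `CC1=C[C@H](C)N1C` and `CC1=C[C@H](N)N1C`. The reaction energy in electronic energy between the minima at the two ends of the path at ωB97M-V/def2-TZVP//B3LYP-D3(BJ)/def2-SVP in the gas phase for the methyl member, 13.1 kcal/mol, is lower than that for the amino member, 24.1 kcal/mol.

Does the charge on N4 go along with the barrier in this pair?

In this pair the lower barrier in electronic energy above the minimum at the reactant end of the path at ωB97M-V/def2-TZVP//B3LYP-D3(BJ)/def2-SVP in the gas phase goes with the less negative charge on N4 at the transition state.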